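The first thought on seeing `COC(=O)[C:2](C(C)=O)=[N+:5]=[N-:3].C/[CH:1]=[CH:8]\OC(F)(F)F>>COC(=O)[C@@:2]1(C(C)=O)[N:5]=[N:3][C@@H:8](OC(F)(F)F)[C@H:1]1C` would go to the two carbonyl groups on C2, which should make the whole dipole electron-poor and which the forecaster took to make that carbon strongly electrophilic, probably mistakenly, as such diazo compounds are usually electrophilic at the terminal nitrogen. The step drawn here, read from left to right, is a 1,3-dipolar cycloaddition of a diazo compound to an alkene. Partner A is `COC(=O)[C:2](=[N+:5]=[N-:3])C(C)=O`, which bears C2, N3 and N5, and partner B is `C/[CH:1]=[CH:8]\OC(F)(F)F`, which bears C1 and C8.

In partner A, C2 carries the ester group and the acetyl group and is joined through N5 to the terminal nitrogen N3. In partner B, C1 carries a methyl group, C8 carries the trifluoromethoxy group, and the two carbons share a double bond. Two bonds form, C2-C1 and N3-C8. C2-N5 drops to a single bond, and C1-C8 drops to a single bond. The product holds a five-membered ring.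

The forecaster reasoned that partner B should therefore donate into the dipole. It reasoned that the electron density of the alkene should sit on C1, the carbon remote from the oxygen, and that C1 should be the nucleophilic end. On the forecaster's probably mistaken view of the diazo carbon, C2 rather than N3 would then be the electrophilic end. The forecaster expected C2-C1 to be considerably shorter than N3-C8 at the transition state. The forecaster pictured the terminal nitrogen closing onto a partly positive C8 from a much longer distance.

The height of the barrier would depend on three things, in the forecaster's view. The trifluoromethyl group should pull density off the oxygen and should leave the alkene only weakly nucleophilic. The two carbonyl groups should delocalize the dipole and should make it less reactive than a simple diazoalkane. Bringing the partners from their complex into a tight cyclic geometry should add an entropic cost. The forecaster inferred a figure for the barrier from these three effects. The forecaster judged that one advanced bond beside one long bond should make the transition state central.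

The calculation now takes up the same structures. The saddle point of the step has a single imaginary frequency of 483i cm-1, and along the path the bonds change in one stage. At the carbon end of the dipole, the optimised structure has C2-C1 measuring 2.23 Å at the transition state, set against C2-C1 measuring 1.55 Å at the product end of the path. The blind forecast of 2.15 Å for C2-C1 at the transition state was 0.08 Å too short, which counts as a hit. At the nitrogen end, the computed geometry has N3-C8 measuring 2.02 Å, set against N3-C8 measuring 1.48 Å at the product end of the path. The blind forecast of 2.55 Å for N3-C8 at the transition state was 0.53 Å too long.

A second reading of the same bonds is available: by bond order is meant the Wiberg bond order in the IAO basis, by charge the IAO charge, at B3LYP-D3(BJ)/def2-SVP. The two new bonds stand at a C2-C1 bond order of 0.37 at the transition state and an N3-C8 bond order of 0.44. Among the bonds already present, the same structure shows a C2-N5 bond order of 1.15, a C1-C8 bond order of 1.41 and an N5-N3 bond order of 2.25. C2-C1 has made 39% of its change in bond order, and N3-C8 has made 46% of its change in bond order. The two forming bonds have made 42% of their change in bond order on average, and the blind forecast that the transition state would be central holds: the saddle point is central.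

For the energies that come now, the level is ωB97X-D/def2-TZVP//B3LYP-D3(BJ)/def2-SVP in the gas phase, the energies are given in free energy (harmonic, 1 atm) and a barrier is counted from the complex of the two partners, unless something else is named. Taking the saddle point apart into its two partners, the electronic distortion energy of partner B at B3LYP-D3(BJ)/def2-SVP in the gas phase, 14.8 kcal/mol, is smaller than that of partner A, 29.1 kcal/mol. The two partners in those shapes then meet with an electronic interaction energy of -22.9 kcal/mol between the two distorted partners at the transition state at B3LYP-D3(BJ)/def2-SVP in the gas phase. Among the frontier orbitals, the gap from the HOMO of partner B to the LUMO of partner A at B3LYP-D3(BJ)/def2-SVP, 4.7 eV, is smaller than the gap from the HOMO of partner A to the LUMO of partner B at B3LYP-D3(BJ)/def2-SVP, 7.4 eV. The step as a whole comes to a -6.2 kcal/mol reaction energy at ωB97X-D/def2-TZVP//B3LYP-D3(BJ)/def2-SVP in the gas phase, in free energy (harmonic, 1 atm), between the minima at the two ends of the path. With the saddle point and the minima on both sides kept as optimised at B3LYP-D3(BJ)/def2-SVP, the barrier in free energy (harmonic, 1 atm) above the complex of the two partners in the gas phase comes to 33.6 kcal/mol at B3LYP-D3(BJ)/def2-SVP, 34.4 kcal/mol at B3LYP/6-31G(d), 37.5 kcal/mol at M06-2X/def2-TZVP, 35.9 kcal/mol at ωB97M-V/def2-TZVP and 37.3 kcal/mol at ωB97X-D/def2-TZVP. The blind forecast of 24.0 kcal/mol for the barrier in free energy (harmonic, 1 atm) above the complex of the two partners at ωB97X-D/def2-TZVP//B3LYP-D3(BJ)/def2-SVP in the gas phase was 13.3 kcal/mol too low.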